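`N[C:6](N[C:4](O)=[C:5](N)[NH2:9])=[O:2]`

Two bonds have to be made and one broken. C4-C6 forms, O2-H9 forms, and N9-H9 breaks. The starting molecule `N[C:6](N[C:4](O)=[C:5](N)[NH2:9])=[O:2]` is an open chain. C6 is the carbonyl carbon of a urea unit; it bears O2, an amino group and the nitrogen that links it to C4. C4 carries a hydroxyl group and is drawn with a double bond to C5. C5 bears two amino groups, and one of them, N9, holds H9. In the product `[H]/[N:9]=[C:5](\N)[C:4]1(O)N[C:6]1(N)[OH:2]` the atoms C4, C6 and the linking nitrogen make up a three-membered ring. O2 has become a hydroxyl oxygen, and N9 is an imine nitrogen. In the drawn structures C4-C5 drops to a single bond, C5-N9 rises to a double bond, and C6-O2 drops to a single bond. All of this belongs to one step. At the saddle point the reacting atoms C4, C5, N9, H9, O2 and C6 form a ring of six atoms.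

The saddle point and the minima on both sides of it were optimised at B3LYP-D3(BJ)/def2-SVP in the gas phase. Every other level enters as a single point on those geometries. How high is the barrier of this ring closure? How does the number respond when the dispersion term is taken away, or when the level is exchanged altogether? What does the product cost against the open chain?

A convention for the energies comes before any answer: unless something else is named, an energy here is an electronic energy at B3LYP-D3(BJ)/def2-SVP in the gas phase, and a barrier is counted from the minimum at the reactant end of the path.

The shifts are taken one level after another, starting with the dispersion term: at B3LYP-D3(BJ)/def2-SVP, in electronic energy, the D3(BJ) dispersion term moves the barrier, counted from the minimum at the reactant end of the path, by 0.9 kcal/mol, which counts as about the same. For the next level, in electronic energy in the gas phase, the change from B3LYP-D3(BJ)/def2-SVP to M06-2X/def2-TZVP//B3LYP-D3(BJ)/def2-SVP moves the barrier, counted from the minimum at the reactant end of the path, by 0.3 kcal/mol, which counts as about the same. For the remaining level, in electronic energy in the gas phase, the change from B3LYP-D3(BJ)/def2-SVP to ωB97M-V/def2-TZVP//B3LYP-D3(BJ)/def2-SVP moves the barrier, counted from the minimum at the reactant end of the path, by 0.5 kcal/mol, which counts as about the same.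

The barriers themselves come in the same order. In the calculation, on the geometries optimised at B3LYP-D3(BJ)/def2-SVP, the saddle point's and those of the minima on both sides, the barrier in electronic energy above the minimum at the reactant end of the path in the gas phase comes to 36.4 kcal/mol at B3LYP-D3(BJ)/def2-SVP, 37.3 kcal/mol at B3LYP/def2-SVP, 36.7 kcal/mol at M06-2X/def2-TZVP and 36.9 kcal/mol at ωB97M-V/def2-TZVP.

The reaction energies answer the remaining question, again level by level. The geometry's own level gives a reaction energy of 25.9 kcal/mol in electronic energy between the minima at the two ends of the path at B3LYP-D3(BJ)/def2-SVP in the gas phase. Next stands a reaction energy of 26.6 kcal/mol in electronic energy between the minima at the two ends of the path at B3LYP/def2-SVP//B3LYP-D3(BJ)/def2-SVP in the gas phase. The third entry is a reaction energy of 23.3 kcal/mol in electronic energy between the minima at the two ends of the path at M06-2X/def2-TZVP//B3LYP-D3(BJ)/def2-SVP in the gas phase. The series closes with a reaction energy of 23.3 kcal/mol in electronic energy between the minima at the two ends of the path at ωB97M-V/def2-TZVP//B3LYP-D3(BJ)/def2-SVP in the gas phase.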